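Notes to self on the ring opening of `CC1=CC2(C)C(=O)CC12N` to `CC1=CC(C)=C(N)CC1=O`. The forecaster could see the two drawn structures, the list of bonds that change, and the method and medium that were asked for. It could see no energy, no length and no bond order from the calculation.

What the drawings alone say. With labels the reactant is `C[C:9]1=[CH:3][C:2]2(C)C(=O)C[C:8]12N`. Two four-membered rings are fused here: one is made of C9, C3, C2 and C8, and the other holds the ketone group. C8-C2 is the bond that both rings share, and it breaks. C8 carries the amino group. C2 carries a methyl group and is joined to the carbonyl carbon. In the product, `C[C:9]1=[C:8](N)CC(=O)[C:2](C)=[CH:3]1`, a six-membered ring is left. C8-C9 rises to a double bond, C9-C3 drops to a single bond, and C2-C3 rises to a double bond.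

Now the forecast. The forecaster reasoned that the new diene would have to sit inside the six-membered ring, so that the usual rotating mode of such an opening would be shut off. It expected a transition state with open-shell or charge-separated character in place of a clean pericyclic one. The forecaster argued that the amino group and the neighbouring double bond would steady whatever deficiency builds up on C8. The forecaster thought that the carbonyl group would do the same for an excess on C2. This push and pull was expected to make the barrier cheaper than that of a bare opening of the same kind. The forecaster judged that the step would release much energy, through the loss of the small ring and the gain of a conjugated system. From that release it inferred that the transition state should come early, and that C8-C2 should be stretched only a bit past a normal single bond there.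

Now the computed side, geometry to begin with. The optimised reactant has C8-C2 at 1.61 Å at the reactant end of the path. The saddle point, marked by a single imaginary frequency of 270i cm-1, has C8-C2 at 2.10 Å at the transition state. On this length, the forecast of 2.05 Å for C8-C2 came out 0.05 Å too short, which counts as a hit.

How far along is the breaking bond at that point? A convention is needed here: the charges are IAO charges and the bond orders are of Wiberg's kind, in the IAO basis, at B3LYP-D3(BJ)/def2-SVP. The fusion bond is left with a bond order of 0.46 for C8-C2 at the transition state, and C8-C2 has made 51% of its change in bond order. Around the ring of four reacting atoms the calculation finds a bond order of 0.98 for C8-C9, a bond order of 1.85 for C9-C3 and a bond order of 1.03 for C2-C3. As for the course of the path, the path has a single stage. The blind forecast that the transition state would be early does not hold: the transition state is central.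

Energies come last. For these, energies are given in electronic energy at ωB97M-V/def2-TZVP//B3LYP-D3(BJ)/def2-SVP in the gas phase, unless something else is named, and a barrier is counted from the minimum at the reactant end of the path. The products end of the path gives a -39.1 kcal/mol reaction energy in electronic energy between the minima at the two ends of the path at ωB97M-V/def2-TZVP//B3LYP-D3(BJ)/def2-SVP in the gas phase. The climb to the saddle point is a barrier in electronic energy above the minimum at the reactant end of the path at ωB97M-V/def2-TZVP//B3LYP-D3(BJ)/def2-SVP in the gas phase that comes to 17.1 kcal/mol. Set against that number, the blind forecast of 24.0 kcal/mol for the barrier in electronic energy above the minimum at the reactant end of the path at ωB97M-V/def2-TZVP//B3LYP-D3(BJ)/def2-SVP in the gas phase came out 6.9 kcal/mol too high.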